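Two cases stand side by side here: the 3-furyl member, `C[C:6]1(C)[C:7](=O)[O:9][C@@H:1]1c1ccoc1>>C[C:6](C)=[CH:1]c1ccoc1.O=[C:7]=[O:9]`, and the 2-methoxyphenyl member, `COc1ccccc1[C@H:1]1[O:9][C:7](=O)[C:6]1(C)C>>COc1ccccc1[CH:1]=[C:6](C)C.O=[C:7]=[O:9]`. The two reactions drawn here belong to one class: read from left to right, each is a loss of carbon dioxide from a beta-lactone ([2+2] cycloreversion to an alkene).

What stays the same in both reactions is the lactone core and the set of labelled atoms. Each reactant holds a four-membered lactone ring of three carbons and one oxygen. Around that ring the atoms run C1, O9, C7, C6 and back to C1. C7 is the carbonyl carbon, double-bonded to an oxygen outside the ring and single-bonded to the ring oxygen O9. C6 carries two methyl groups. C1 carries one hydrogen and the group that varies.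

In both members two ring bonds break, C6-C7 and C1-O9, and no bond forms between atoms that were apart. Of the two ring bonds that stay, C6-C1 rises to a double bond and O9-C7 rises to a double bond. The products are carbon dioxide, made up of C7, O9 and the carbonyl oxygen, and an alkene whose C6 end bears the two methyl groups and whose C1 end bears hydrogen and the varied group.

The one change is the group on C1, an atom of the breaking C1-O9 bond. In the 3-furyl member it is a furan ring, attached through a carbon that is not bonded to the ring oxygen. In the 2-methoxyphenyl member it is a benzene ring with a methoxy group on the ring carbon next to the point of attachment.

Which barrier is the lower is said only for gaps over 1.0 kcal/mol; either member's barrier starts from the reactant at its lowest located minimum; the barriers are given at B3LYP-D3(BJ)/def2-SVP, in the gas phase, all of them; one set of geometries, from B3LYP-D3(BJ)/def2-SVP, serves both kinds of energy, and the harmonic frequencies come from there too; 298.15 K and 1 atm, ideal gas, are the conditions of the free energies. In electronic energy, the 3-furyl member has a barrier of 32.6 kcal/mol and the 2-methoxyphenyl member one of 37.2 kcal/mol; between the two lies a gap of 4.6 kcal/mol, the 3-furyl member being the lower. The 3-furyl member comes to a barrier of 30.3 kcal/mol in free energy, the 2-methoxyphenyl member to one of 34.0 kcal/mol; between the two lies a gap of 3.7 kcal/mol, the 3-furyl member being the lower. Going from electronic energy to free energy, the barrier of the 3-furyl member moves by -2.3 kcal/mol, that of the 2-methoxyphenyl member by -3.2 kcal/mol; with its sign, as the 2-methoxyphenyl member's barrier less the 3-furyl member's, the gap reads +4.6 kcal/mol and then +3.7 kcal/mol: a move of 0.9 kcal/mol. Among 196 counted pairs that 106 reactions of the class form, barriers move by 3.1 kcal/mol in the median, gaps by 0.3 kcal/mol, each taken without its sign; in eight of ten pairs the gap moves by 0.7 kcal/mol at most; of the 151 pairs whose gap is called in electronic energy, the order in free energy is the same in 142, the reverse in none and too close to call in 9; the count takes in this pair too. When a further pair of the class is taken up, the gap in free energy is usually found within 0.7 kcal/mol of the gap in electronic energy; the barriers themselves move at least twice as far: 3.1 kcal/mol in the median against 0.3 kcal/mol; these numbers are on the change of the kind of energy alone, not on how true the harmonic treatment is. Worked on this pair: a move of 0.9 kcal/mol, beyond the allowance of 0.7 kcal/mol; the 3-furyl member has the lower barrier in electronic energy and in free energy alike: the order holds.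

How often such an estimate holds was counted on some computed cases of the class; for further cases it may hold less often.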